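I start with the drawing: `Clc1ccc([C:1]#[N+:9][S-:7])cc1.Br[C:4]#[CH:8]>>Clc1ccc(-[c:1]2[n:9][s:7][cH:8][c:4]2Br)cc1`. On the left, C1 carries the chlorophenyl ring, with the chlorine opposite the point of attachment. C1 is triply bonded to N9. N9 carries S7. The formal charges are plus on N9 and minus on S7. The other partner is small. C4 carries the bromine, and C8 carries the only hydrogen of that molecule. Those are the groups at the reacting atoms. I note them and move on.

Now the bonds. Two bonds form: C1-C4 and S7-C8. The bromine stays on C4, and the hydrogen stays on C8. The product as drawn holds a five-membered ring.

As drawn, from left to right, this step is a 1,3-dipolar cycloaddition of a nitrile sulfide to an alkyne.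

How high is the climb? I begin with what the forecaster reasoned from the structures alone. The forecaster reasoned that this dipole would be among the less stable ones. It thought that the soft sulfur end would have high-lying frontier orbitals. The forecaster judged that the dipole would act as the nucleophilic partner. It expected the bromine-bearing alkyne to be a reasonably matched acceptor. It expected the chlorophenyl group to have a small effect on the barrier.

And the overall energy? The forecaster argued that two pi bonds would be traded for two sigma bonds. It reasoned that a new ring would come from a high-energy dipole, so the step should be downhill.

Now I need a common footing, and I fix it here: unless something else is named, an energy here is an electronic energy at ωB97M-V/def2-TZVP on geometries from B3LYP-D3(BJ)/def2-SVP in the gas phase, and a barrier is counted from the separated molecules. The saddle point comes with a barrier in electronic energy above the separated molecules at ωB97M-V/def2-TZVP//B3LYP-D3(BJ)/def2-SVP in the gas phase that comes to 11.0 kcal/mol. The blind forecast of 15.0 kcal/mol for the barrier in electronic energy above the separated molecules at ωB97M-V/def2-TZVP//B3LYP-D3(BJ)/def2-SVP in the gas phase was 4.0 kcal/mol too high.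

I keep the geometries and change the method. The barrier in electronic energy above the separated molecules in the gas phase, always with the saddle point and the minima on both sides as optimised at B3LYP-D3(BJ)/def2-SVP, comes to 7.6 kcal/mol at B3LYP-D3(BJ)/def2-SVP, 7.4 kcal/mol at B3LYP-D3(BJ)/6-31G(d), 8.9 kcal/mol at PBE0-D3(BJ)/def2-TZVP, 11.3 kcal/mol at ωB97X-D/def2-SVP and 11.0 kcal/mol at ωB97M-V/def2-TZVP. Each of these needs setting against the level of the geometry itself. Going from B3LYP-D3(BJ)/def2-SVP to B3LYP-D3(BJ)/6-31G(d)//B3LYP-D3(BJ)/def2-SVP, in electronic energy in the gas phase, moves the barrier, counted from the separated molecules, by 0.2 kcal/mol, which counts as about the same. Next, going from B3LYP-D3(BJ)/def2-SVP to PBE0-D3(BJ)/def2-TZVP//B3LYP-D3(BJ)/def2-SVP, in electronic energy in the gas phase, raises the barrier, counted from the separated molecules, by 1.3 kcal/mol. Then, going from B3LYP-D3(BJ)/def2-SVP to ωB97X-D/def2-SVP//B3LYP-D3(BJ)/def2-SVP, in electronic energy in the gas phase, raises the barrier, counted from the separated molecules, by 3.7 kcal/mol.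

Last, the surroundings. I take two continuum models for each of two solvents. Going from the gas phase to a conductor-like polarizable continuum model of toluene at B3LYP-D3(BJ)/def2-SVP, in electronic energy, raises the barrier, counted from the separated molecules, by 1.2 kcal/mol. With the second model, going from the gas phase to the SMD (solvation model based on density) continuum model of toluene at B3LYP-D3(BJ)/def2-SVP, in electronic energy, raises the barrier, counted from the separated molecules, by 1.8 kcal/mol. I switch the solvent now. Going from the gas phase to a conductor-like polarizable continuum model of acetonitrile at B3LYP-D3(BJ)/def2-SVP, in electronic energy, raises the barrier, counted from the separated molecules, by 2.4 kcal/mol. Once again with the second model, going from the gas phase to the SMD (solvation model based on density) continuum model of acetonitrile at B3LYP-D3(BJ)/def2-SVP, in electronic energy, raises the barrier, counted from the separated molecules, by 2.3 kcal/mol.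

Where does the step lead? The path ends with a reaction energy of -84.8 kcal/mol in electronic energy between the minima at the two ends of the path at ωB97M-V/def2-TZVP//B3LYP-D3(BJ)/def2-SVP in the gas phase. I also note a reaction energy of -76.2 kcal/mol in electronic energy between the minima at the two ends of the path at B3LYP-D3(BJ)/def2-SVP in the gas phase. I then write down a reaction energy of -90.8 kcal/mol in electronic energy between the separate, relaxed molecules of the two sides at ωB97M-V/def2-TZVP//B3LYP-D3(BJ)/def2-SVP in the gas phase. As for the overall energy, the blind forecast of -66.0 kcal/mol for the reaction energy in electronic energy between the separate, relaxed molecules of the two sides at ωB97M-V/def2-TZVP//B3LYP-D3(BJ)/def2-SVP in the gas phase was 24.8 kcal/mol too high.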